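`C[N+:7](=[CH2:5])[CH2-:9].C[C:4]#[C:6]c1ncco1`

One group differs, and I start there. C5 holds a hydrogen in the hydrogen member and an acetyl group in the acetyl member. I write both reactions out. The hydrogen member is `C[N+:7](=[CH2:5])[CH2-:9].C[C:4]#[C:6]c1ncco1>>C[N:7]1[CH2:5][C:4](C)=[C:6](c2ncco2)[CH2:9]1`. The acetyl member is `C/[N+:7]([CH2-:9])=[CH:5]\[C:3](C)=[O:1].C[C:4]#[C:6]c1ncco1>>C[N:7]1[CH2:9][C:6](c2ncco2)=[C:4](C)[C@H:5]1[C:3](C)=[O:1]`. The other reactant, `CC#Cc1ncco1`, is the same in both.

I read the drawings now. N7 stands between C5 and C9. C4 and C6 are the two carbons of the triple bond. C4 holds a methyl group, and C6 holds the oxazole ring. C5-C4 forms. C9-C6 forms. The product ring holds five atoms: N7, C5, C4, C6 and C9.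

Now I place the change. The acetyl group sits directly on C5, an atom that gains a bond. C3 is its carbon bonded to C5, and O1 is its oxygen. C9 is two bonds away from C5, through N7.

What is open? How high is the barrier with that group on C5? Does the group touch only C5-C4, or C9-C6 as well?

I take the barrier now. The setting, unless another is named: electronic energy, ωB97M-V/def2-TZVP//B3LYP-D3(BJ)/def2-SVP, the gas phase, with a barrier measured from the complex of the two partners. In the calculation, going from the hydrogen member to the acetyl member raises the barrier in electronic energy above the complex of the two partners at ωB97M-V/def2-TZVP//B3LYP-D3(BJ)/def2-SVP in the gas phase by 5.9 kcal/mol, from 4.4 kcal/mol to 10.3 kcal/mol.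

Now I look at the two transition states. The acetyl group stands on C5. The bond to ask about now is C5-C4. How long is it at each saddle point? C5-C4 at the transition state of the acetyl member, 2.54 Å, is longer than that bond at the transition state of the hydrogen member, 2.40 Å. How far has it come in bond order? Bond orders are Wiberg bond orders in the IAO basis, at B3LYP-D3(BJ)/def2-SVP. The share of its change in bond order that C5-C4 has made at the transition state of the hydrogen member, 21%, and that at the transition state of the acetyl member, 20%, are about the same.

I move to the other new bond, C9-C6. What is its distance at each saddle point? C9-C6 at the transition state of the hydrogen member, 2.64 Å, is longer than that bond at the transition state of the acetyl member, 2.30 Å. And its share of the change in bond order? The share of its change in bond order that C9-C6 has made at the transition state of the acetyl member, 25%, is larger than that at the transition state of the hydrogen member, 13%.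

Next I set the two new bonds against each other, one member at a time. C9-C6 at the transition state of the hydrogen member, 2.64 Å, is longer than C5-C4, 2.40 Å. C9-C6 at the transition state of the acetyl member, 2.30 Å, is shorter than C5-C4, 2.54 Å.

Where does each saddle point sit on the path? The transition state is early in both members.

I turn to where the step ends, the ring product of each member. The reaction energy in electronic energy between the minima at the two ends of the path at ωB97M-V/def2-TZVP//B3LYP-D3(BJ)/def2-SVP in the gas phase for the acetyl member, -64.3 kcal/mol, is higher than that for the hydrogen member, -84.8 kcal/mol.

Does the C9-C6 distance at the transition state go along with the barrier in this pair?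

In this pair the lower barrier in electronic energy above the complex of the two partners at ωB97M-V/def2-TZVP//B3LYP-D3(BJ)/def2-SVP in the gas phase goes with the longer C9-C6 distance at the transition state.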